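What barrier and what transition state belong to the step `O[C:3](O)=[O:8].C[CH2:9][O:6]N>>C[CH2:9][O:8][C:3](O)(O)[O:6]N`?

The forecaster saw the drawn structures and the list of bonds that change, and it saw no number of the calculation. Partner A is `[O:8]=[C:3](O)O`, which bears C3 and O8, and partner B is `C[CH2:9][O:6]N`, which bears O6 and C9. In the drawing, C9 is the methylene carbon of the ethyl group and is bonded to O6, and O6 also carries the amino nitrogen. C3 is the central carbon of the acid, with a double bond to O8 and two hydroxyl groups. Two bonds form, O6-C3 and C9-O8. One bond breaks, C9-O6, and C3-O8 drops to a single bond. The ethyl group thus moves from O6 to O8. O6 keeps its nitrogen and ends up on C3, so C3 bears four oxygens in the product: the two hydroxyl groups, O8 and O6. C9, O6, C3 and O8 make up the ring of four atoms at the transition state.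

From these structures the forecaster built its case atom by atom. The forecaster reasoned that the substitution at C9 would have to run with the entering and leaving oxygens on the same side of the carbon. It reasoned that the orbital overlap at C9 would therefore be poor. The forecaster argued that addition at C3 would sacrifice the stabilised carbonyl group of the acid. The forecaster judged that the tetrahedral centre at C3 would be less stable than the planar acid. The forecaster thought that the amino group would make O6 a weaker nucleophile. It reasoned that the step would trade a double bond for weaker single bonds and that the product would lie above the complex of the two partners. The forecaster inferred a late saddle point with C9-O6 stretched and O6-C3 close to its final length. It concluded with one figure for the barrier and one distance for each of these two bonds.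

Turning to the computed path, along the path the bonds change in one stage. The bond to the central carbon comes up for inspection next. The optimised structures give O6-C3 measuring 1.40 Å at the product end of the path and O6-C3 measuring 1.57 Å at the transition state. The forecast of 1.65 Å for O6-C3 came out 0.08 Å too long, which counts as a hit. For the bond between the ethyl carbon and O6, the calculation has C9-O6 measuring 1.42 Å at the reactant end of the path and C9-O6 measuring 2.08 Å at the transition state. The forecast of 2.05 Å for C9-O6 came out 0.03 Å too short, which counts as a hit. The remaining contact of the ring shows C9-O8 measuring 2.16 Å and C9-O8 measuring 1.43 Å at the product end of the path.

By bond order is meant the Wiberg bond order in the IAO basis, by charge the IAO charge, at B3LYP-D3(BJ)/def2-SVP. The three bonds that form or break carry a bond order of 0.65 for O6-C3 at the transition state, a bond order of 0.34 for C9-O8 and a bond order of 0.34 for C9-O6. The carbonyl bond of partner A shows a bond order of 1.28 for C3-O8. O6-C3 stands at 69% of its change in bond order, and C9-O6 stands at 65% of its change in bond order. C9-O8 stands at 37% of its change in bond order. Comparing the two new bonds, at the transition state, O6-C3 is further along than C9-O8. On average the three forming and breaking bonds stand at 57% of their change in bond order at the transition state, and the same structure has a synchronicity of 0.83 at the transition state. The blind forecast that the transition state would be late does not hold: the saddle point is central.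

Next comes the flow of charge between the partners. Partner B has given up 0.25 e of charge at the transition state, and partner A has taken up 0.25 e of charge at the transition state. The oxygen that receives the ethyl group carries a charge of -0.50 e on O8 at the reactant end of the path and a charge of -0.59 e on O8 at the transition state. The oxygen that gives it up carries a charge of -0.34 e on O6 at the reactant end of the path and a charge of -0.30 e on O6 at the transition state. Of the two pairings of frontier orbitals, the gap from the HOMO of partner B to the LUMO of partner A at B3LYP-D3(BJ)/def2-SVP, 7.7 eV, is smaller than the gap from the HOMO of partner A to the LUMO of partner B at B3LYP-D3(BJ)/def2-SVP, 9.6 eV.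

Energies come at the end of the answer. Barriers are counted from the complex of the two partners; unless something else is named they are given in electronic energy, in the gas phase, at ωB97M-V/def2-TZVP//B3LYP-D3(BJ)/def2-SVP. The step as a whole comes with a 10.2 kcal/mol reaction energy in electronic energy between the minima at the two ends of the path at ωB97M-V/def2-TZVP//B3LYP-D3(BJ)/def2-SVP in the gas phase. The partners pay for their new shapes, and the electronic distortion energy of partner A at B3LYP-D3(BJ)/def2-SVP in the gas phase, 32.0 kcal/mol, is smaller than that of partner B, 65.4 kcal/mol. Alongside this stands an electronic interaction energy of -32.7 kcal/mol between the two distorted partners at the transition state at B3LYP-D3(BJ)/def2-SVP in the gas phase. Now the barrier itself. On the geometries optimised at B3LYP-D3(BJ)/def2-SVP, the saddle point's and those of the minima on both sides, the barrier in electronic energy above the complex of the two partners in the gas phase comes to 73.3 kcal/mol at B3LYP-D3(BJ)/def2-SVP, 78.7 kcal/mol at M06-2X/def2-TZVP and 75.4 kcal/mol at ωB97M-V/def2-TZVP. The blind forecast of 58.0 kcal/mol for the barrier in electronic energy above the complex of the two partners at ωB97M-V/def2-TZVP//B3LYP-D3(BJ)/def2-SVP in the gas phase came out 17.4 kcal/mol too low.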